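`C/[N+:9]([CH2-:6])=[CH:7]/[C:8](C)=O.CCO[C:5]#[CH:1]>>CCO[C:5]1=[CH:1][C@H:7]([C:8](C)=O)[N:9](C)[CH2:6]1`

`C=C/[CH:7]=[N+:9](/C)[CH2-:6].CCO[C:5]#[CH:1]>>C=C[C@H:7]1[N:9](C)[CH2:6][C:5](OCC)=[CH:1]1`

The two reactions shown share their class: either one, taken from left to right as drawn, is a 1,3-dipolar cycloaddition of an azomethine ylide to an alkyne.

Same in both: the alkyne on the left-hand side, with C1 triple-bonded to C5, an ethoxy group on C5 and a hydrogen on C1; and the ylide's chain of C6, N9 and C7. N9 bears a methyl group and the formal positive charge, C6 is a methylene end with the formal negative charge, and N9 is double-bonded to C7. The right-hand side of each reaction is a single molecule, a five-membered ring of N9, C6, C5, C1 and C7. Two bonds are new there: C7-C1 forms and C6-C5 forms. C1-C5, triple on the left-hand side, is the ring's double bond. C7-N9, double on the left-hand side, is a single bond, and the formal charges on N9 and C6 are gone. No pair of bonded atoms comes apart.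

One group differs. In the acetyl member C7 carries an acetyl group, bonded through its carbonyl carbon C8; in the vinyl member C7 carries a vinyl group. C7 is itself an atom whose bonds change, and the group stands directly on it on both sides: on the left-hand side on the ylide carbon double-bonded to N9, on the right-hand side on the ring carbon bonded to N9 and C1.

A reaction energy is, for both members, the difference between the separate, relaxed molecules of the two sides, left-hand side subtracted from right-hand side; at neither level is a structure relaxed again: reactants and products stand as optimised at B3LYP-D3(BJ)/def2-SVP; a difference of 1.0 kcal/mol or less is too close to call; above that, the lower reaction energy is the more negative or less positive one; the reaction energies compared are electronic ones, for the gas phase.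

At B3LYP-D3(BJ)/def2-SVP the reaction energy of the acetyl member is -78.3 kcal/mol and that of the vinyl member -87.0 kcal/mol; the difference comes to 8.7 kcal/mol, and the lower value belongs to the vinyl member.

At ωB97M-V/def2-TZVP the acetyl member shows a reaction energy of -82.2 kcal/mol, the vinyl member one of -92.9 kcal/mol; the vinyl member's reaction energy is the lower of the two, by 10.7 kcal/mol.

On paper, the vinyl member's reaction forwards and the acetyl member's backwards add up to an exchange, whose energy is the vinyl member's reaction energy less the acetyl member's.

Between B3LYP-D3(BJ)/def2-SVP and ωB97M-V/def2-TZVP the shifts in reaction energy are -3.9 kcal/mol for the acetyl member, -5.9 kcal/mol for the vinyl member; that takes the difference from -8.7 kcal/mol to -10.7 kcal/mol: a change of 2.0 kcal/mol.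

From 582 reactions of this class 876 pairs were formed and counted: a pair's difference changes by a median of 0.9 kcal/mol, against 3.6 kcal/mol for a reaction energy alone, both as sizes; in eight pairs out of ten the change is 2.0 kcal/mol or less; a lower member is named at B3LYP-D3(BJ)/def2-SVP in 763 pairs; at ωB97M-V/def2-TZVP that member stays lower in 737, gives way in 1, and the call is too close in 25; this pair was itself counted for the class.

On a further pair from this class, take the difference as it stands at B3LYP-D3(BJ)/def2-SVP and use that value at ωB97M-V/def2-TZVP: eight pairs out of ten stay within 2.0 kcal/mol; the lower member stays the lower in 737 of 763 pairs that can be ranked; one reaction energy alone shifts by 3.6 kcal/mol in the median, at least double the 0.9 kcal/mol of a difference; whether either level is right in itself, these counts do not say.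

The rule, applied to this pair, misses by 2.0 kcal/mol, within the 2.0 kcal/mol allowed; at B3LYP-D3(BJ)/def2-SVP as at ωB97M-V/def2-TZVP, the lower reaction energy belongs to the vinyl member.

How often such an estimate holds was counted on some computed cases of the class; for further cases it may hold less often.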